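Which bonds have to be made and broken in `Fc1ccccc1[N+:9]([CH-:5][CH:2]=[CH2:7])=[CH2:3]>>Fc1ccccc1[N:9]1[CH:5]=[CH:2][CH2:7][CH2:3]1`? The step drawn here, read from left to right, is a 1,5-electrocyclisation of a C-vinyl azomethine ylide. One bond forms, C3-C7, and no bond breaks. N9-C3 drops to a single bond, C2-C7 drops to a single bond, and C5-C2 rises to a double bond. The reactant is an open chain of five atoms, running C3, N9, C5, C2, C7. Both chain ends are methylene groups: C3 is double-bonded to N9, and C7 is double-bonded to C2. Neither end carries any group beyond its two hydrogens. N9 bears the formal positive charge and an ortho-fluorophenyl group, with the fluorine on the ring carbon next to the one bonded to N9. C5 bears the formal negative charge and one hydrogen, and C2 also bears one hydrogen. The product carries no formal charge. Its five-membered ring holds N9 and four carbons, with the ring double bond attached to N9 at C5 and two neighbouring methylene groups making up the rest of the ring. A barrier is counted from the reactant at its lowest located minimum; one level serves throughout, B3LYP-D3(BJ)/def2-SVP, and the energies are electronic; the structures are the gas-phase ones throughout, and a solvent model is laid on them in single-point calculations. This step has a barrier of 9.1 kcal/mol in a conductor-like polarizable continuum model of acetonitrile and one of 8.5 kcal/mol in the SMD (solvation model based on density) continuum model of acetonitrile: a change of -0.6 kcal/mol. Among the steps counted for the class, 169 in all, the same change of model shifts the barrier by -0.5 kcal/mol in the median, and by -0.6 kcal/mol to -0.3 kcal/mol in eight of ten; this step, itself counted, lies at the lower edge of that span. Should a further step of the class come up, take 0.5 kcal/mol off its barrier in the conductor-like model of acetonitrile to estimate the one in the SMD model of acetonitrile, the margin being 0.2 kcal/mol, the farthest that the span runs from its median; the margin takes up the spread of the shift: how near a continuum model comes to a real solvent is another matter. On the present step 9.1 kcal/mol less 0.5 kcal/mol comes out at 8.6 kcal/mol; the calculation in the SMD model of acetonitrile gives 8.5 kcal/mol; the two lie 0.1 kcal/mol apart, inside the margin; with nothing taken off the gap would be 0.6 kcal/mol.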